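The question is which bonds change in `N#C/[C:6](=[CH:5]/[CH:4]=[CH2:1])[CH:7]=[CH2:9]>>N#C[C:6]1=[CH:7][CH2:9][CH2:1][CH:4]=[CH:5]1` and how high the barrier of this step is.

C1-C9 forms, and it is the only new bond. No atom leaves and no bond disappears outright: every other change is a change of order along the carbon skeleton. C1-C4 drops to a single bond. C5-C6 drops to a single bond. C7-C9 drops to a single bond. C4-C5 rises to a double bond. C6-C7 rises to a double bond.

The reactant `[CH2:1]=[CH:4]/[CH:5]=[C:6](/C#N)[CH:7]=[CH2:9]` is an open chain of six carbons, running C1, C4, C5, C6, C7, C9, with double bonds at C1-C4, C5-C6 and C7-C9 and single bonds between them. C1 and C9 are the two methylene ends. C4, C5 and C7 each carry one hydrogen, and C6 carries the cyano group, whose triple bond stands in both structures as drawn. The cyano group is drawn trans to C4 across C5-C6, so C4 and C7 stand cis on that double bond, and the chain ends C1 and C9 lie on the same side of it.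

Joining C1 to C9 turns the chain into a ring. The product `N#C[C:6]1=[CH:7][CH2:9][CH2:1][CH:4]=[CH:5]1` has a six-membered ring, with C1, C4, C5, C6, C7 and C9 in that order around it. Its double bonds are C4-C5 and C6-C7, with the single bond C5-C6 between them. C1 and C9 are now ring methylene groups, each with the two hydrogens it had in the chain, and the cyano group is still on C6. No hydrogen moves.

In curved arrows, the electron pair of C7-C9 goes into C1-C9, the pair of C1-C4 goes into C4-C5, and the pair of C5-C6 goes into C6-C7, so three pairs shift around the closing ring in the same step. What remains is the height of the barrier.

No structure was relaxed in a solvent: each number there rests on single points at the gas-phase geometries and is set against the gas phase; energies are electronic, at B3LYP-D3(BJ)/def2-SVP, the barrier counted from the minimum at the reactant end of the path; 0.5 kcal/mol or less counts as about the same. For this ring closure the calculation gives a barrier of 18.4 kcal/mol in the gas phase. For acetonitrile, the conductor-like model lowers the barrier by 0.6 kcal/mol; SMD lowers it by 1.2 kcal/mol. For toluene, the conductor-like model lowers the barrier by 0.3 kcal/mol; SMD lowers it by 0.8 kcal/mol: the first counts as about the same as in the gas phase. Between the two solvents in the conductor-like model the barrier differs by 0.3 kcal/mol, which counts as about the same. By charge is meant the IAO charge. The labelled atoms are the chain carbons C1, C4, C5, C6, C7 and C9 as drawn, and at them C1-C9 forms while C1-C4, C5-C6 and C7-C9 each drop to a single bond and C4-C5 and C6-C7 each rise to a double bond. The labelled atoms bear about as much charge, whatever its sign, at the transition state as at the reactant end of the path. Of every 100 steps computed alike whose labelled atoms bear about as much charge, signs aside, at the transition state, acetonitrile in the conductor-like model lowers the barrier in 47, leaves it about the same in 35 and raises it in 18: this step is one of the 47 with the lower barrier; in SMD acetonitrile lowers this step's barrier.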